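The forecaster saw the structures, the bonds that change, the level and the medium. It saw no number from the calculation. I start where it started, with the drawn step: `C/[C:1]([CH3:3])=[CH:8]/[CH:6]=[N:4]/c1ccccc1F>>C[C:1](=[CH2:3])/[CH:8]=[CH:6]\[NH:4]c1ccccc1F`

I read the left side first. C3 is a methyl carbon on C1, and H3 is one of its three hydrogens. C1 carries a second methyl group. C1 is doubly bonded to C8, C8 is singly bonded to C6, and C6 is doubly bonded to N4. N4 carries an aryl ring with fluorine on the ring carbon next to the one bonded to nitrogen. Now the right side. The former H3 sits on N4. One bond forms, H3-N4, and one breaks, H3-C3. The chain reorganises as well. C3-C1 rises to a double bond. C8-C6 rises to a double bond. C1-C8 drops to a single bond. C6-N4 drops to a single bond. I commit to that reading of the drawing.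

The step drawn here, read from left to right, is a [1,5] sigmatropic shift of hydrogen from a methyl group, cis to the imine carbon and facing the lone pair of nitrogen, to the nitrogen of a 1-azadiene, giving a dienamine.

Now the forecaster's reasoning, step by step. The forecaster reasoned that the strong carbon-hydrogen bond of the methyl group would have to be stretched considerably before the new bond to nitrogen compensated. The forecaster reasoned that nitrogen would be a better hydrogen acceptor than a carbon terminus. It expected a barrier somewhat below that of the all-carbon analogue, and it guessed a figure on those grounds. The forecaster pictured the hydrogen roughly midway between the two heavy atoms. It expected the carbon-hydrogen distance to be somewhat longer than the nitrogen-hydrogen distance because nitrogen is the smaller atom. The forecaster judged the transition state central.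

Now I open the calculation. Unless something else is named, an energy here is an electronic energy at ωB97M-V/def2-TZVP on geometries from B3LYP-D3(BJ)/def2-SVP in the gas phase and a barrier is counted from the reactant at its lowest located minimum.

I take the two ends of the path to begin with. The calculation gives a 3.5 kcal/mol reaction energy between the reactant and the product, each at its lowest located minimum, in electronic energy at ωB97M-V/def2-TZVP//B3LYP-D3(BJ)/def2-SVP in the gas phase.

Next I need the height of the pass. Computed, the step has a barrier that comes to 30.1 kcal/mol above the reactant at its lowest located minimum, in electronic energy at ωB97M-V/def2-TZVP//B3LYP-D3(BJ)/def2-SVP in the gas phase. The blind forecast of 33.0 kcal/mol for the barrier in electronic energy above the reactant at its lowest located minimum at ωB97M-V/def2-TZVP//B3LYP-D3(BJ)/def2-SVP in the gas phase turned out 2.9 kcal/mol too high.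

I move on to the migrating hydrogen, and I take the carbon side to start. The reactant gives me H3-C3 measuring 1.10 Å at the reactant end of the path. The optimised structure of the transition state has H3-C3 measuring 1.40 Å at the transition state. The forecast of 1.42 Å for H3-C3 turned out 0.02 Å too long, which counts as a hit.

Now the nitrogen side, read from the product. There I find H3-N4 measuring 1.01 Å at the product end of the path. The transition state has H3-N4 measuring 1.33 Å at the transition state. The forecast of 1.32 Å for H3-N4 turned out 0.01 Å too short, which counts as a hit.

Lengths are settled, so I want a second measure. Bond orders are Wiberg bond orders in the IAO basis and charges are IAO charges, at B3LYP-D3(BJ)/def2-SVP.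

I stay at the transition state and read the bonds to hydrogen: H3-C3 with a bond order of 0.44 at the transition state and H3-N4 with a bond order of 0.44. Along the chain I read C3-C1 with a bond order of 1.34 and C8-C6 with a bond order of 1.38. The remaining two bonds of the chain show C1-C8 with a bond order of 1.41 and C6-N4 with a bond order of 1.46.

Charges come next, each atom at both points. The hydrogen carries a charge of 0.17 e on H3 at the reactant end of the path and then a charge of 0.23 e on H3 at the transition state. The methyl carbon carries a charge of -0.40 e on C3 at the reactant end of the path and then a charge of -0.46 e on C3 at the transition state. The nitrogen carries a charge of -0.27 e on N4 at the reactant end of the path and then a charge of -0.25 e on N4 at the transition state.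

One question remains. How far along is each bond at the top of the pass? H3-C3 has made 54% of its change in bond order. H3-N4 has made 50% of its change in bond order. On average the two forming and breaking bonds stand at 52% of their change in bond order. H3-C3 and H3-N4 are about equally far along at the transition state. Along the path the bonds change in one stage. The blind forecast that the transition state would be central holds: the transition state is central.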